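In `C[S@@:4]([CH2:6][C:8](c1cccc(F)c1)=[CH2:5])=[O:3]>>C[S:4][O:3][CH2:5][C:8](c1cccc(F)c1)=[CH2:6]`, the bond to be made is C5-O3 and the bond to be broken is C6-S4. The step drawn here, read from left to right, is a [2,3]-sigmatropic rearrangement of an allylic sulfoxide or selenoxide (the Mislow-Evans type).

What is the reactant? It is a sulfoxide whose sulfur, S4, carries three groups as drawn: a methyl group, the oxygen O3 through a double bond, and the methylene carbon C6. The sulfur also bears a stereo mark in the drawing. C6 is joined to C8, and C8 is double-bonded to the terminal methylene carbon C5.

What sits at the reacting atoms? C8 bears a phenyl ring with a fluorine atom meta to the ring carbon bonded to C8. C5 and C6 are both plain methylene carbons with two hydrogens each, and S4 keeps its methyl group through the step. The reacting chain therefore runs O3, S4, C6, C8, C5, with the oxygen at one end and the terminal methylene carbon at the other.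

Which other bonds change? C8-C6 rises to a double bond. C5-C8 drops to a single bond. S4-O3 drops to a single bond.

What shape do the reacting atoms take at the saddle point? There O3, S4, C6, C8 and C5 form a ring of five atoms.

What is new in the product, `[CH2:6]=[C:8]([CH2:5][O:3][S:4]C)c1cccc(F)c1`? O3 now bridges S4 and C5 through two single bonds, and C6 is the terminal methylene carbon of the alkene. S4 bears the methyl group and O3, and the drawing gives it no stereo mark.

The geometries come from B3LYP-D3(BJ)/def2-SVP; the barriers, electronic energies in the gas phase, count from the reactant at its lowest located minimum. Between M06-2X/def2-TZVP and ωB97M-V/def2-TZVP this step's barrier moves by +0.7 kcal/mol: from 24.2 kcal/mol to 24.9 kcal/mol. Of its class 63 steps are computed alike: for them that move has a median of +0.4 kcal/mol, and eight of ten lie between -0.3 kcal/mol and +1.0 kcal/mol: this step lies inside that span. Between M06-2X/def2-TZVP and ωB97M-V/def2-TZVP the class's median move is small, +0.4 kcal/mol: on a next step of this class computed alike it is the allowance that counts: 0.7 kcal/mol around the barrier at M06-2X/def2-TZVP with the median added, as in eight of ten or more of these steps. For this step the sum is 24.6 kcal/mol and the barrier at ωB97M-V/def2-TZVP 24.9 kcal/mol: 0.3 kcal/mol apart, within the allowance; taken as it is, the barrier at M06-2X/def2-TZVP misses that at ωB97M-V/def2-TZVP by 0.7 kcal/mol; this step is one of the 63 steps counted.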